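`CC(C)(C)/[CH:5]=[CH:1]/[CH2:6][N+:4](C)(C)[O-:7]>>CC(C)(C)[C@H:5]([CH:1]=[CH2:6])[O:7][N:4](C)C`

`C[N+:4](C)([O-:7])[CH2:6]/[CH:1]=[CH:5]/c1ccncc1>>C[N:4](C)[O:7][C@H:5](c1ccncc1)[CH:1]=[CH2:6]`

One class holds both reactions shown: taken from left to right as drawn, either one is a [2,3]-Meisenheimer rearrangement of an allylic amine oxide.

One group separates the two structures: the tert-butyl member has a tert-butyl group on C5, and the 4-pyridyl member has a 4-pyridyl group there, a six-membered ring with one ring nitrogen, joined to C5 through the ring carbon opposite that nitrogen. On the left-hand side of each reaction stands an allylic amine oxide. N4 carries a positive charge, two methyl groups, O7 with its negative charge, and the methylene carbon C6. C6 is joined to C1, and C1 is double-bonded to C5. On the right-hand side stands an uncharged molecule in which O7 links N4 to C5, and C5 carries a vinyl group made up of C1 and C6. The same bonds change in both members. C5-O7 is a new bond, and C6-N4 breaks. C1-C6 rises to a double bond, and C5-C1 drops to a single bond. On the left-hand side the changed group sits on C5 as a substituent of the double bond. On the right-hand side it sits on C5 beside O7, so on both sides it stands directly on an atom whose bonds change.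

Lower means further towards the negative; at 1.0 kcal/mol or less apart, two reaction energies are too close to call; only the level changes; the reaction energies stay electronic and in the gas phase; the four numbers rest on the structures optimised at B3LYP-D3(BJ)/def2-SVP; a reaction energy is, for both members, the difference between the reactant and the product, each at its lowest located minimum, left-hand side subtracted from right-hand side.

At B3LYP-D3(BJ)/def2-SVP, -16.0 kcal/mol is computed as the reaction energy of the tert-butyl member, -12.8 kcal/mol as that of the 4-pyridyl member; the two differ by 3.2 kcal/mol, with the tert-butyl member the lower.

Taken at ωB97M-V/def2-TZVP, the reaction energy is -12.3 kcal/mol in the tert-butyl member's case and -11.6 kcal/mol in the 4-pyridyl member's: a difference of 0.7 kcal/mol, too close to call.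

On paper, the 4-pyridyl member's reaction forwards and the tert-butyl member's backwards add up to an exchange, whose energy is the 4-pyridyl member's reaction energy less the tert-butyl member's.

The tert-butyl member's reaction energy shifts by +3.7 kcal/mol between B3LYP-D3(BJ)/def2-SVP and ωB97M-V/def2-TZVP; the 4-pyridyl member's shifts by +1.2 kcal/mol; the difference was +3.2 kcal/mol and becomes +0.7 kcal/mol: a change of 2.5 kcal/mol.

From 31 reactions of this class 40 pairs were formed and counted: one reaction energy shifts by 1.9 kcal/mol and a pair's difference by 0.5 kcal/mol (median sizes); in eight pairs out of ten the difference changes by 1.1 kcal/mol at most; a lower member can be named at B3LYP-D3(BJ)/def2-SVP in 22 pairs: at ωB97M-V/def2-TZVP the same member is lower in 18, the other in none, and the call is too close in 4; this pair was itself counted.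

In the case of one more pair from this class, no correction is applied: the difference at B3LYP-D3(BJ)/def2-SVP is taken over at ωB97M-V/def2-TZVP, and eight times out of ten that misses by 1.1 kcal/mol or less; the lower member stays the lower in 18 of 22 pairs that can be ranked; one reaction energy alone shifts by 1.9 kcal/mol in the median, at least double the 0.5 kcal/mol of a difference; the 1.1 kcal/mol reflects how the differences scatter, not how accurate either level is.

This pair: a change of 2.5 kcal/mol in the difference, outside the 1.1 kcal/mol that covers eight pairs in ten; the ranking that can be given at B3LYP-D3(BJ)/def2-SVP, with the tert-butyl member lower, is too close to call at ωB97M-V/def2-TZVP.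

How often such an estimate holds was counted on some computed cases of the class; for further cases it may hold less often.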